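In `C=C[N:2]=[N+:8]=[N-:5].COCC[C:1]#[CH:3]>>C=C[n:2]1[n:8][n:5][cH:3][c:1]1CCOC` the bonds to make are N2-C1 and N5-C3. N2 is the azide nitrogen bearing the vinyl group and N5 is the terminal nitrogen. C1 is the alkyne carbon bearing the methoxyethyl chain, and C3 is the alkyne carbon bearing hydrogen. In the azide, N8 carries the formal positive charge and N5 the formal negative charge; the product as drawn shows neither charge. The two new bonds close a five-membered ring in the product, and N2-N8, N8-N5 and C1-C3 become ring bonds there.

The step drawn here, read from left to right, is a 1,3-dipolar cycloaddition of an azide to an alkyne.

At the saddle point of this step, the reacting atoms N2, N8, N5, C3 and C1 form a ring of five atoms. That saddle point and the minima on both sides were optimised at B3LYP-D3(BJ)/def2-SVP. The other two levels, PBE0-D3(BJ)/def2-TZVP and ωB97X-D/def2-SVP, are single points on those structures.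

What does a change of level do to the barrier of this one saddle point, and in which direction? For the numbers here, energies are given in electronic energy at B3LYP-D3(BJ)/def2-SVP in the gas phase and a barrier is counted from the separated molecules, unless something else is named. Take the two single-point levels one at a time. In the calculation, going from B3LYP-D3(BJ)/def2-SVP to PBE0-D3(BJ)/def2-TZVP//B3LYP-D3(BJ)/def2-SVP, in electronic energy in the gas phase, raises the barrier, counted from the separated molecules, by 3.4 kcal/mol. For the remaining level, going from B3LYP-D3(BJ)/def2-SVP to ωB97X-D/def2-SVP//B3LYP-D3(BJ)/def2-SVP, in electronic energy in the gas phase, raises the barrier, counted from the separated molecules, by 4.3 kcal/mol.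

How high, then, is the barrier at each level? Here are the barriers themselves, with the geometry's own level in front and the others in the same sequence: one set of structures, the saddle point and the minima on both sides as optimised at B3LYP-D3(BJ)/def2-SVP, gives a barrier in electronic energy above the separated molecules in the gas phase of 15.5 kcal/mol at B3LYP-D3(BJ)/def2-SVP, 18.9 kcal/mol at PBE0-D3(BJ)/def2-TZVP and 19.8 kcal/mol at ωB97X-D/def2-SVP.

What energy separates the two ends of the step, the relaxed reactants and the relaxed product? The calculation assigns the step a -73.4 kcal/mol reaction energy between the separate, relaxed molecules of the two sides, in electronic energy at B3LYP-D3(BJ)/def2-SVP in the gas phase. Next comes a -75.4 kcal/mol reaction energy between the separate, relaxed molecules of the two sides, in electronic energy at PBE0-D3(BJ)/def2-TZVP//B3LYP-D3(BJ)/def2-SVP in the gas phase. Last comes a -79.8 kcal/mol reaction energy between the separate, relaxed molecules of the two sides, in electronic energy at ωB97X-D/def2-SVP//B3LYP-D3(BJ)/def2-SVP in the gas phase. Outside that comparison, ωB97M-V/def2-TZVP, which benchmarks usually find more accurate, gives this step a barrier of 22.5 kcal/mol and a reaction energy of -72.5 kcal/mol on the same geometries.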